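Which groups sit on and next to the reacting atoms of `C/[N:3]=[C:2](CC#N)/[CH:5]=[CH:1]\[O:4][SiH:7](C)C>>C[N:3](/[C:2](CC#N)=[CH:5]\[CH:1]=[O:4])[SiH:7](C)C`? N3 carries one methyl group and is joined by a double bond to C2. C2 carries a cyanomethyl group, whose methylene end stands between C2 and the cyano group, and a single bond joins C2 to C5. C5 and C1 share a double bond, and each of them carries one hydrogen. C1 is bonded to O4, and O4 is bonded to Si7, which carries one hydrogen and two methyl groups.

What links the oxygen to the nitrogen? A chain of five atoms runs N3, C2, C5, C1, O4. It holds two double bonds, N3-C2 and C5-C1, with the single bond C2-C5 between them. The double bond C5-C1 is drawn with C2 and O4 on the same side.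

What has to happen on the way to the product `C[N:3](/[C:2](=[CH:5]\[CH:1]=[O:4])CC#N)[SiH:7](C)C`? The silyl group passes from one end of the chain to the other, from O4 to N3, in one step. The double bonds of the chain shift with it.

What does the drawn product carry? N3 bears the methyl group, the silyl group and a single bond to C2. C2 keeps the cyanomethyl group and is joined to C5 by a double bond, drawn with N3 and C1 on the same side. C1 is now an aldehyde carbon, with one hydrogen and a double bond to O4. Si7 keeps its hydrogen and its two methyl groups, and the cyano group and its methylene end take no part in the bond changes.

How high is the barrier of this silyl transfer?

Each number in a solvent rests on single points at the gas-phase geometries, in electronic energy at B3LYP-D3(BJ)/def2-SVP, and is set against the gas phase; the barrier is counted from the minimum at the reactant end of the path; up to 0.5 kcal/mol counts as about the same. In the calculation the passage of Si7 from O4 to N3 has a barrier of 4.1 kcal/mol in the gas phase. The conductor-like model lowers the barrier by 1.3 kcal/mol in acetonitrile and lowers it by 0.6 kcal/mol in toluene. SMD lowers the barrier by 1.5 kcal/mol in acetonitrile and lowers it by 0.5 kcal/mol in toluene: the second counts as about the same as in the gas phase. Which of the two continuum models is used, the conductor-like one or SMD, moves the barrier by no more than 0.5 kcal/mol for either solvent.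

What do the atoms of the step carry at the saddle point? Charges are IAO charges. The labelled atoms are the nitrogen N3, the chain carbons C2, C5 and C1, the oxygen O4 and the silicon Si7: N3-Si7 forms, O4-Si7 breaks, C2-C5 rises to a double bond, C1-O4 rises to a double bond, N3-C2 drops to a single bond and C5-C1 drops to a single bond. At the transition state the labelled atoms bear about as much charge, signs aside, as at the reactant end of the path. Of every 100 steps computed alike whose labelled atoms bear about as much charge, signs aside, at the transition state, acetonitrile in the conductor-like model lowers the barrier in 51, leaves it about the same in 33 and raises it in 16: this step is one of the 51 with the lower barrier; in SMD acetonitrile lowers this step's barrier.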